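Which bonds have to be made and broken in `C[C:1]#[N+:9][N-:5]/[C:8](C)=[N:2]/CC#N>>C[c:1]1[n:9][n:5][c:8](C)[n:2]1CC#N`? The step drawn here, read from left to right, is a ring closure of an N-imidoyl nitrile imine to a 4H-1,2,4-triazole. The one new bond is C1-N2, and no bond is drawn as breaking. In the reactant the reacting atoms form an open chain: C1, N9, N5, C8, N2. C1 is the carbon end of the nitrile imine; it carries a methyl group and a triple bond to N9, which has the formal plus charge. N5 has the formal minus charge and a single bond to C8. C8 is the imidoyl carbon, with a methyl group of its own and a double bond to N2. N2 carries the cyanomethyl group. Drawn with alternating bonds, the product has C1-N9 as a double bond in place of the triple bond, while N5-C8 rises to a double bond and C8-N2 drops to a single bond. New in the product is a five-membered ring with no formal charges, in which N2 bears C1, C8 and the cyanomethyl group. Gas phase, electronic energies, barriers from the reactant at its lowest located minimum; the geometries come from B3LYP-D3(BJ)/def2-SVP. From B3LYP-D3(BJ)/def2-SVP to ωB97M-V/def2-TZVP this step's barrier goes from 4.7 kcal/mol to 3.3 kcal/mol: by -1.4 kcal/mol. In its class the 65 steps computed alike have a median move of -1.1 kcal/mol; eight of ten moves range from -1.8 kcal/mol to -0.8 kcal/mol: this step lies inside that span. The barrier at ωB97M-V/def2-TZVP of a next step computed alike is estimated by its barrier at B3LYP-D3(BJ)/def2-SVP with the class's median added, give or take 0.7 kcal/mol: it held in eight of ten or more of these steps. If nothing is added, this step's barrier at B3LYP-D3(BJ)/def2-SVP is 1.4 kcal/mol off the one at ωB97M-V/def2-TZVP; the class's median added gives a sum of 3.6 kcal/mol, 0.3 kcal/mol away: within the allowance. This step belongs to the 65 steps counted.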